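Which bonds have to be made and broken to get from left to right in `CC(C)[C:2]([CH:7]=[CH2:8])=[N+:1]=[N-:6]>>CC(C)[C:2]1=[CH:7][CH2:8][N:6]=[N:1]1`?

The step drawn here, read from left to right, is a 1,5-electrocyclisation of a vinyldiazo compound to a 3H-pyrazole.

One bond is made: C8-N6, between the methylene end of the vinyl group and the terminal nitrogen of the diazo group. None of the bonds of the reactant breaks; the other changes are changes of bond order. C7-C2 rises to a double bond. C8-C7 drops to a single bond. C2-N1 drops to a single bond. N1-N6 is drawn as a double bond on both sides of the arrow.

Let us take the left-hand structure slowly, to see what each of these atoms carries. C2 is the diazo carbon. It has three neighbours, the central carbon of the isopropyl group, C7 and N1, and it bears no hydrogen. C7 bears one hydrogen and C8 bears two, and these hydrogens stay where they are in the step. N1 carries a formal positive charge and N6 a formal negative charge, so the molecule as a whole is neutral. The isopropyl group takes no part in the bond changes and stays on C2.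

Now read the chain of reacting atoms: N6, N1, C2, C7, C8. That is five atoms in a row, with N6 at one end and C8 at the other, so a bond between the two ends closes a ring.

The product is a neutral five-membered ring of C2, C7, C8, N6 and N1, with the formal charges gone and the isopropyl group on the ring carbon C2.

B3LYP-D3(BJ)/def2-SVP, gas phase, for energies, geometries and harmonic frequencies alike; in this class one molecule passes through the saddle point, and both barriers count from the reactant at its lowest located minimum.

Added here is the change in zero-point energy, the energy that a molecule's vibrations keep even at absolute zero.

25.3 kcal/mol in electronic energy, 24.2 kcal/mol with zero-point energy: a correction of -1.1 kcal/mol.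

Four in five of 57 counted reactions of the class show a correction from -1.2 kcal/mol to -0.8 kcal/mol, median -1.0 kcal/mol.

For a further reaction of the class: its electronic barrier less 1.0 kcal/mol, margin 0.2 kcal/mol: enough in at least four of five counted reactions.

Here: 25.3 kcal/mol less 1.0 kcal/mol leaves 24.3 kcal/mol, against 24.2 kcal/mol computed: 0.1 kcal/mol apart, inside the margin.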